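Student: What happens, bond by bond, in this reaction: `[CH:7]#[CH:6].CC(C)(C)[S:9][OH:3]>>CC(C)(C)[S@:9]([CH:6]=[CH2:7])=[O:3]`?

Tutor: Let us begin with the frontier orbital energies of the two molecules, and give them names straight away. Partner A is `[CH:7]#[CH:6]`, which bears C6 and C7, and partner B is `CC(C)(C)[S:9][OH:3]`, which bears O3, H3 and S9. The setting, unless another is named: electronic energy, ωB97M-V/def2-TZVP//B3LYP-D3(BJ)/def2-SVP, the gas phase, with a barrier measured from the separated molecules. Partner A has the HOMO of partner A at -8.0 eV at B3LYP-D3(BJ)/def2-SVP and the LUMO of partner A at 1.0 eV at B3LYP-D3(BJ)/def2-SVP. Partner B has the HOMO of partner B at -6.1 eV at B3LYP-D3(BJ)/def2-SVP and the LUMO of partner B at -0.1 eV at B3LYP-D3(BJ)/def2-SVP. Which pairing of a filled orbital with an empty one lies closer? The gap from the HOMO of partner A to the LUMO of partner B at B3LYP-D3(BJ)/def2-SVP, 7.8 eV, is larger than the gap from the HOMO of partner B to the LUMO of partner A at B3LYP-D3(BJ)/def2-SVP, 7.0 eV.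

As drawn, from left to right, this step is a syn addition of a sulfenic acid to an alkyne over five centres, giving the vinyl sulfoxide.

Now read the drawing. Partner B carries a tert-butyl group on S9, and S9 is bonded to O3, which bears H3. Partner A is a triple bond between C6 and C7, with one hydrogen on each carbon. Two bonds must form, C6-S9 and C7-H3, and one must break, O3-H3. H3 therefore moves from oxygen to carbon, while sulfur attaches to the other carbon of the triple bond. In the product, C7-C6 is drawn as a double bond, and so is S9-O3, which began as a single bond.

Which partner gives electrons on the way to the transition state? By bond order is meant the Wiberg bond order in the IAO basis, by charge the IAO charge, at B3LYP-D3(BJ)/def2-SVP. Partner B has given up 0.19 e of charge at the transition state, and partner A has taken up 0.19 e of charge at the transition state. Among the atoms, the carbon that receives the hydrogen has a charge of -0.19 e on C7 at the reactant end of the path and a charge of -0.33 e on C7 at the transition state. Sulfur carries a charge of 0.28 e on S9 at the reactant end of the path and a charge of 0.57 e on S9 at the transition state.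

How long are the three bonds at the saddle point? The optimised structure has 1.51 Å for C7-H3 and 2.36 Å for C6-S9 and 1.12 Å for O3-H3, and its vibrations include a single imaginary frequency of 617i cm-1. How far has each bond come? C6-S9 stands at 45% of its change in bond order at the transition state. C7-H3 stands at 33% of its change in bond order, and O3-H3 stands at 33% of its change in bond order. How do the two bonds at H3 compare? O3-H3 and C7-H3 are about equally far along at the transition state. Where does this structure lie between the two ends? The three forming and breaking bonds have made 37% of their change in bond order on average at the transition state, and the transition state is early. And the shape of the path? The path has a single stage.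

How high is the climb? The calculation gives a barrier of 13.9 kcal/mol above the separated molecules, in electronic energy at ωB97M-V/def2-TZVP//B3LYP-D3(BJ)/def2-SVP in the gas phase. What does it cost to bend each partner into shape, and what comes back from their contact? The 17.5 kcal/mol of electronic energy to distort partner A, the 14.8 kcal/mol of electronic energy to distort partner B and the electronic interaction energy of -24.5 kcal/mol between them add up to the barrier of 7.8 kcal/mol in electronic energy above the separated molecules at B3LYP-D3(BJ)/def2-SVP in the gas phase.

Where does the step end? The two partners arrive at the product with a reaction energy of -32.5 kcal/mol between the separate, relaxed molecules of the two sides, in electronic energy at ωB97M-V/def2-TZVP//B3LYP-D3(BJ)/def2-SVP in the gas phase.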